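The bonds at stake sit in `CC[N+:9](=[CH2:1])[O-:6].CC[CH:3]=[C:2](C)C>>CC[N:9]1[CH2:1][C@@H:3](CC)[C:2](C)(C)[O:6]1`: C1-C3 and O6-C2 have to be made. No atom leaves the molecule. C1-N9 drops to a single bond, and C3-C2 drops to a single bond.

The step drawn here, read from left to right, is a 1,3-dipolar cycloaddition of a nitrone to an alkene.

Now read the two partners as drawn. C1 is the methylene end of the nitrone, attached to N9, and N9 also carries an ethyl group and O6. On the alkene, C3 carries an ethyl group and C2 carries two methyl groups. The product has a ring of five atoms: N9, C1, C3, C2 and O6.

Before trusting any energy, I want to know what was held fixed. The saddle point and the minima on both sides were optimised at B3LYP-D3(BJ)/def2-SVP in the gas phase. At the saddle point the reacting atoms form a ring of five atoms, and its shape is exo. Every other level below is a single point on those geometries.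

That leaves three plain questions. How high is the barrier? What reaction energy goes with it? And how far do those numbers differ from one level to the next?

Here the level is B3LYP-D3(BJ)/def2-SVP in the gas phase, energies are told in electronic energy and a barrier is measured from the separated molecules, save where something else is named.

The calculation puts this step at a 9.0 kcal/mol barrier in electronic energy above the separated molecules at B3LYP-D3(BJ)/def2-SVP in the gas phase. Across the whole step comes a reaction energy that comes to -30.8 kcal/mol in electronic energy between the separate, relaxed molecules of the two sides at B3LYP-D3(BJ)/def2-SVP in the gas phase.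

The first single point swaps only the basis set. This level yields a 9.0 kcal/mol barrier in electronic energy above the separated molecules at B3LYP-D3(BJ)/6-31G(d)//B3LYP-D3(BJ)/def2-SVP in the gas phase. Beside it stands a reaction energy that comes to -32.4 kcal/mol in electronic energy between the separate, relaxed molecules of the two sides at B3LYP-D3(BJ)/6-31G(d)//B3LYP-D3(BJ)/def2-SVP in the gas phase. From B3LYP-D3(BJ)/def2-SVP to B3LYP-D3(BJ)/6-31G(d)//B3LYP-D3(BJ)/def2-SVP the barrier, counted from the separated molecules, moves by 0.0 kcal/mol: the two values count as about the same; both barriers are in electronic energy in the gas phase.

The next single point brings in a different functional, with the basis set of the geometry's own level. Here the computed result is an 11.3 kcal/mol barrier in electronic energy above the separated molecules at ωB97X-D/def2-SVP//B3LYP-D3(BJ)/def2-SVP in the gas phase. With it goes a reaction energy that comes to -38.3 kcal/mol in electronic energy between the separate, relaxed molecules of the two sides at ωB97X-D/def2-SVP//B3LYP-D3(BJ)/def2-SVP in the gas phase. From B3LYP-D3(BJ)/def2-SVP to ωB97X-D/def2-SVP//B3LYP-D3(BJ)/def2-SVP the barrier, counted from the separated molecules, rises by 2.3 kcal/mol; both barriers are in electronic energy in the gas phase.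

The last single point keeps that second functional and takes a third basis set. Now the calculation arrives at a 16.1 kcal/mol barrier in electronic energy above the separated molecules at ωB97X-D/def2-TZVP//B3LYP-D3(BJ)/def2-SVP in the gas phase. Alongside it stands a reaction energy that comes to -32.1 kcal/mol in electronic energy between the separate, relaxed molecules of the two sides at ωB97X-D/def2-TZVP//B3LYP-D3(BJ)/def2-SVP in the gas phase. From B3LYP-D3(BJ)/def2-SVP to ωB97X-D/def2-TZVP//B3LYP-D3(BJ)/def2-SVP the barrier, counted from the separated molecules, rises by 7.1 kcal/mol; both barriers are in electronic energy in the gas phase.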